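Start with the drawing, because it is all you need for now: `C/[N:5]=[CH:6]/[C:8](C#N)=[C:3](/C)[CH3:4]>>C[NH:5]/[CH:6]=[C:8](/C#N)[C:3](C)=[CH2:4]`. Which groups sit at the reacting atoms? N5 carries a methyl group and C6, which bears one hydrogen, is its double-bonded neighbour; C4 is one of the two methyl groups on C3, and the cyano group stands on C8, between C6 and C3. The step drawn here, read from left to right, is a [1,5] sigmatropic shift of hydrogen from a methyl group, cis to the imine carbon and facing the lone pair of nitrogen, to the nitrogen of a 1-azadiene, giving a dienamine. What is the reactant, then? It is an azadiene, with the chain N5, C6, C8, C3 and double bonds between N5 and C6 and between C8 and C3. And what do you have on the product side? It is a dienamine, and you get it by following the labels. H4-N5 forms and H4-C4 breaks, as H4 passes from C4 to N5. C4-C3 rises to a double bond, which leaves C4 as a methylene end. C8-C6 rises to a double bond. C3-C8 drops to a single bond, and C6-N5 drops to a single bond. The energies are electronic, in the gas phase; each reaction energy is taken between the reactant and the product, each at its lowest located minimum; both levels are run on one set of geometries, from B3LYP-D3(BJ)/def2-SVP. The reaction energy of this step is -0.2 kcal/mol at M06-2X/def2-TZVP, 0.9 kcal/mol at ωB97M-V/def2-TZVP; the shift is +1.1 kcal/mol; so the reaction energy changes sign with the level. In this class, with 71 steps counted, shifts run from +0.7 kcal/mol to +1.4 kcal/mol in eight cases of ten, with a median of +1.1 kcal/mol; among those counted, this step lies inside that span. Given a further step of the class, the estimate of the reaction energy at ωB97M-V/def2-TZVP is the value at M06-2X/def2-TZVP plus 1.1 kcal/mol, give or take 0.4 kcal/mol (how far that span reaches from its median); that margin is on the change of level alone. On this step -0.2 kcal/mol plus 1.1 kcal/mol gives 0.9 kcal/mol, which is the value computed at ωB97M-V/def2-TZVP to the tenth.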